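What happens to the bonds in the step `[CH:8]#[N+:9][NH-:4].COC[C:2](C)=[CH2:3]>>COC[C@@:2]1(C)[CH:8]=[N:9][NH:4][CH2:3]1`, and what does its barrier come to? C8-C2 and N4-C3 have to be made, and these are the two new bonds; nothing drawn in the reactants has to be cut outright. The step drawn here, read from left to right, is a 1,3-dipolar cycloaddition of a nitrile imine to an alkene. The nitrile imine is a chain of three atoms: C8, N9 and N4. C8 carries one hydrogen and is joined to N9 by a triple bond. N9 carries the formal positive charge and bears no hydrogen. N4 carries one hydrogen and the formal negative charge. The nitrile imine has no substituent beyond those two hydrogens. The alkene has its double bond between C2 and C3. C3 is a methylene end with two hydrogens, while C2 carries a methyl group and a methoxymethyl group; the ether oxygen of that group is not among the reacting atoms. The labels give the orientation: the carbon end of the chain, C8, bonds to the substituted alkene carbon C2, and the nitrogen end, N4, bonds to the methylene carbon C3. At the saddle point the reacting atoms C2, C3, N4, N9 and C8 form a ring. C8-N9 drops to a double bond, and C2-C3 drops to a single bond. N9-N4 is drawn as a single bond on both sides of the arrow. The product is a neutral five-membered ring with no formal charges. In it, C2 bears four carbon neighbours and has the configuration as drawn, and the double bond of the ring lies between C8 and N9. Counted from the separated molecules: electronic energies, gas phase, geometries from B3LYP-D3(BJ)/def2-SVP throughout. -1.4 kcal/mol: by so much this step's barrier moves from M06-2X/def2-TZVP, 9.8 kcal/mol, to ωB97M-V/def2-TZVP, 8.4 kcal/mol. The class's own record, 173 steps computed alike: a median move of -1.2 kcal/mol, eight of ten from -1.7 kcal/mol to -0.7 kcal/mol: this step lies inside that span. Add the class's median to a barrier at M06-2X/def2-TZVP: in eight of ten or more of these steps the sum lay within 0.5 kcal/mol of the barrier at ωB97M-V/def2-TZVP; on a next step of the class allow for as much. For this step too the sum came within the allowance: 8.6 kcal/mol, 0.2 kcal/mol from its barrier at ωB97M-V/def2-TZVP.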